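Next to the reacting atoms in `C[N+:2](=[CH2:5])[CH-:7]/[CH:4]=[C:8](/CC#N)[CH3:6]>>C[N:2]([CH3:5])/[CH:7]=[CH:4]\[C:8](CC#N)=[CH2:6]` stand a formally charged nitrogen and a cyanomethyl group. The reactant `[CH2:5]=[N+:2](C)[CH-:7]/[CH:4]=[C:8](\[CH3:6])CC#N` has its reacting carbon C5 as a methylene end, doubly bonded to N2, and N2 carries the formal positive charge and a methyl group. The other reacting carbon, C6, is a methyl carbon on C8. C8 also bears the cyanomethyl group and is doubly bonded to C4. C4 links C8 to C7, the carbon with the formal negative charge, and C7 is bonded to N2. The step drawn here, read from left to right, is a [1,6] shift of hydrogen from a methyl group, cis to the dipole on the far carbon of the vinyl group, to the methylene end of a vinyl azomethine ylide, giving an N-methyl-1-aminodiene. H6 starts on C6, and a chain of four atoms, C8, C4, C7 and N2, lies between C6 and C5. The H6-C6 bond breaks and the H6-C5 bond forms. In the product `[CH2:6]=[C:8](/[CH:4]=[CH:7]\[N:2](C)[CH3:5])CC#N`, N2 is a neutral nitrogen bearing two methyl groups, one of them C5, and C7. C4-C7 and C6-C8 are the new double bonds, N2-C5 and C8-C4 are single bonds, and C6 is a terminal methylene carbon on C8. Both barriers are electronic energies in the gas phase, counted from the reactant at its lowest located minimum, on geometries from B3LYP-D3(BJ)/def2-SVP. This step's barrier reads 8.6 kcal/mol at B3LYP/def2-SVP and 6.8 kcal/mol at B3LYP-D3(BJ)/def2-SVP, a move by -1.8 kcal/mol. In its class, 127 steps computed alike, the same change comes to -1.5 kcal/mol in the median and to between -2.2 kcal/mol and -0.2 kcal/mol in eight of ten: this step lies inside that span. For a next step computed alike, put the B3LYP-D3(BJ)/def2-SVP barrier at the B3LYP/def2-SVP barrier plus the class's median, allowance 1.3 kcal/mol: in the class itself that held for eight of ten or more of the steps. Taken as it is, this step's barrier at B3LYP/def2-SVP misses the one at B3LYP-D3(BJ)/def2-SVP by 1.8 kcal/mol; the sum with the median is 7.1 kcal/mol, 0.3 kcal/mol the distance left: within the allowance. None of the 127 steps counted is this step.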